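The forecaster's first thought, on seeing `C[c:10]1[cH:4][c:2]([CH3:6])[nH:11][cH:5]1` next to `C[c:10]1[cH:4][c:2]([CH2+:6])[nH:11][c-:5]1` and `[H][H]`, concerns what is left behind once the two hydrogens are gone. It reasoned that a carbon skeleton drawn with a cationic methylene at C6 and a carbanion at C5 should lie very high above the starting pyrrole. The forecaster argued that the barrier would have to cover at least that climb. On top of it, the forecaster expected a further cost for bringing two distant hydrogens into bonding contact. From the same premise the forecaster inferred that the transition state should look like the products. It pictured the two hydrogens as close to joined, with a separation expected to be only a little beyond that of the free molecule. The bond from C6 to H6 should, in the forecaster's view, be stretched toward the point of rupture.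

Let us put the connectivity on the board before any number. H6 sits on the methyl carbon C6, which hangs on ring carbon C2. C2 is joined to N11, and N11 to C5, which carries H5. C6-H6 breaks, C5-H5 breaks, and H6-H5 forms. Going round through C6, C2, N11, C5, H5 and H6 we count a ring of six reacting atoms.

Now what does the saddle point look like? At the start the calculation gives C6-H6 measuring 1.10 Å at the reactant end of the path and C5-H5 measuring 1.09 Å. At the top it gives lengths of 1.13 Å for H6-H5 and 1.50 Å for C6-H6 and 1.50 Å for C5-H5 at the transition state, while the released molecule ends with H6-H5 measuring 0.76 Å at the product end of the path. To ask how far the bonds have changed we need a convention: the charges are IAO charges and the bond orders are of Wiberg's kind, in the IAO basis, at B3LYP-D3(BJ)/def2-SVP. On that footing the calculation finds that the three forming and breaking bonds have made 46% of their change in bond order on average at the transition state. It also finds that along the path C5-H5 and C6-H6 change together, and that the path has a single stage. The motion over the top belongs to a single imaginary frequency of 1745i cm-1, and of the stretching of the three forming and breaking bonds in the imaginary mode, H6-H5 makes up 63%.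

How high is all this? For the energies, what follows is electronic energy at M06-2X/def2-TZVP on geometries from B3LYP-D3(BJ)/def2-SVP in the gas phase wherever nothing else is named, with each barrier counted from the minimum at the reactant end of the path. The calculation gives a reaction energy of 82.5 kcal/mol in electronic energy between the minima at the two ends of the path at M06-2X/def2-TZVP//B3LYP-D3(BJ)/def2-SVP in the gas phase. For the climb itself it gives a barrier of 136.0 kcal/mol in electronic energy above the minimum at the reactant end of the path at M06-2X/def2-TZVP//B3LYP-D3(BJ)/def2-SVP in the gas phase.

We can now go through the guesses one at a time. On the height: the blind forecast of 108.0 kcal/mol for the barrier in electronic energy above the minimum at the reactant end of the path at M06-2X/def2-TZVP//B3LYP-D3(BJ)/def2-SVP in the gas phase came out 28.0 kcal/mol too low. On where the saddle point sits along the path: the blind forecast that the transition state would be late does not hold: the transition state is central. On the new bond between the hydrogens: the blind forecast of 0.92 Å for H6-H5 at the transition state came out 0.21 Å too short. On the methyl carbon and its departing hydrogen: the forecast of 1.55 Å for C6-H6 came out 0.05 Å too long, which counts as a hit.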